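The step is drawn as `C[C:7](=O)[C@@H:2](N)/[C:3](N)=[CH:4]\C>>C[C:7](=O)[C@H:4](C)/[C:3](N)=[CH:2]\N`. On the left, C2 carries an amino group and the acetyl group, whose carbonyl carbon is C7. Its neighbour C3 carries a second amino group and is double-bonded to C4, which carries a methyl group. On the right, the acetyl group is bonded to C4, next to the methyl group, and the amino group on C2 stands at the end of a double bond to C3. What has to change? C7-C4 forms and C2-C7 breaks, so the acetyl group moves from one end of this three-carbon unit to the other. C2-C3 rises to a double bond and C3-C4 drops to a single bond. At the saddle point, C7, C2, C3 and C4 form a ring of four atoms.

The saddle point and the minima on both sides were optimised at B3LYP-D3(BJ)/def2-SVP, and M06-2X/def2-TZVP and ωB97M-V/def2-TZVP are single points on those geometries. A sceptic asks three things about this acetyl shift. How high is the barrier at the level of the geometries? What do the two single-point levels give? How far does each stand from the first?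

Unless something else is named, an energy here is an electronic energy at B3LYP-D3(BJ)/def2-SVP in the gas phase, and a barrier is counted from the minimum at the reactant end of the path. The calculation gives this step a barrier of 45.1 kcal/mol in electronic energy above the minimum at the reactant end of the path at B3LYP-D3(BJ)/def2-SVP in the gas phase. A single point on those structures yields a barrier of 48.1 kcal/mol in electronic energy above the minimum at the reactant end of the path at M06-2X/def2-TZVP//B3LYP-D3(BJ)/def2-SVP in the gas phase. The second single point yields a barrier of 48.2 kcal/mol in electronic energy above the minimum at the reactant end of the path at ωB97M-V/def2-TZVP//B3LYP-D3(BJ)/def2-SVP in the gas phase.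

And what separates the two ends of the path? The optimised structures have a -4.4 kcal/mol reaction energy in electronic energy between the minima at the two ends of the path at B3LYP-D3(BJ)/def2-SVP in the gas phase. The first single point brings a -2.9 kcal/mol reaction energy in electronic energy between the minima at the two ends of the path at M06-2X/def2-TZVP//B3LYP-D3(BJ)/def2-SVP in the gas phase. Next comes a -2.7 kcal/mol reaction energy in electronic energy between the minima at the two ends of the path at ωB97M-V/def2-TZVP//B3LYP-D3(BJ)/def2-SVP in the gas phase.

How far, then, does each single-point barrier stand from the barrier at the level of the geometries? In electronic energy in the gas phase, the change from B3LYP-D3(BJ)/def2-SVP to M06-2X/def2-TZVP//B3LYP-D3(BJ)/def2-SVP raises the barrier, counted from the minimum at the reactant end of the path, by 2.9 kcal/mol. And for the remaining level, in electronic energy in the gas phase, the change from B3LYP-D3(BJ)/def2-SVP to ωB97M-V/def2-TZVP//B3LYP-D3(BJ)/def2-SVP raises the barrier, counted from the minimum at the reactant end of the path, by 3.0 kcal/mol.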